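`COC(=O)OC[CH2:1][C:7](=O)[CH:3]=[N+:2]=[N-:9]`

C1-C3 has to be made, and C1-C7 and C3-N2 have to be broken. In the same step C7-C3 rises to a double bond and N2-N9 rises to a triple bond. That is the whole job, written out as `COC(=O)OC[CH2:1][C:7](=O)[CH:3]=[N+:2]=[N-:9]>>COC(=O)OC[CH2:1][CH:3]=[C:7]=O.[N:2]#[N:9]`.

The starting material is `COC(=O)OC[CH2:1][C:7](=O)[CH:3]=[N+:2]=[N-:9]`, an open chain with no ring in it. Reading from the diazo end, N9 is the terminal nitrogen with the formal minus charge, and N2 is the inner nitrogen with the formal plus charge. N2 sits on C3, which carries one hydrogen and is also bonded to C7. C7 is the ketone carbon, with its oxygen on it, and it links C3 to C1. C1 is a methylene carbon with two hydrogens, and its other neighbour is a second methylene. That second methylene carries an oxygen of a methyl carbonate, whose carbonyl carbon bears a methoxy group on its other side.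

Two molecules come out. One is `[N:2]#[N:9]`, made of N2 and N9 and carrying nothing else. The other is `COC(=O)OC[CH2:1][CH:3]=[C:7]=O`, a ketene. Its oxygen is the one that sat on C7 in the starting material, and it stays there. C3 keeps its one hydrogen and ends up between C1 and C7. C1 keeps both hydrogens and the second methylene. Counting carbons from the carbonate oxygen, the chain runs methylene, C1, C7, C3 in the starting material and methylene, C1, C3, C7 in the product, with C7 now at the chain end. The methyl carbonate comes through as drawn, with every bond in it the same on both sides of the arrow.

A card of this reaction's class is counted over 56 reactions that we have computed ourselves, each with a path that joins its two ends; each is, as drawn, a Wolff rearrangement; all of them start from a diazoketone in which a primary carbon shifts (Wolff). The level is ωB97M-V/def2-TZVP//B3LYP-D3(BJ)/def2-SVP in the gas phase, the energies are electronic, and a barrier counts from the minimum at the reactant end of the path. The card's median barrier is 34.0 kcal/mol, and eight of ten of its barriers lie between 33.0 kcal/mol and 36.1 kcal/mol. The card's test on itself: each member is left out in turn and given the median of the others; the mean absolute error is 1.0 kcal/mol, and 88% of the estimates lie within two kcal/mol. The card's estimate for this reaction, made without it, comes to 34.0 kcal/mol. Its calculated barrier is 34.0 kcal/mol. That lies inside the span of the card's middle eight tenths. The estimate came out exactly right, to the tenth; the card's mean error is 1.0 kcal/mol. At the saddle point, C1-C3 measures 2.20 Å to 2.24 Å in eight of ten of the card's reactions, 2.22 Å by the card's estimate and 2.20 Å in the calculation; C1-C7 measures 1.59 Å to 1.64 Å in eight of ten of the card's reactions, 1.60 Å by the card's estimate and 1.59 Å in the calculation; C3-N2 measures 2.11 Å to 2.23 Å in eight of ten of the card's reactions, 2.19 Å by the card's estimate and 2.21 Å in the calculation. By how far its bonds have changed, this is a central transition state.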